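`CC(=O)N1[CH2:1][CH:6]=[C:9](C)[CH2:3]1>>CC(=O)n1[cH:1][cH:6][c:9](C)[cH:3]1.[H][H]`

`CO[C:9]1=[CH:6][CH2:1]N(C(C)=O)[CH2:3]1>>CO[c:9]1[cH:6][cH:1]n(C(C)=O)[cH:3]1.[H][H]`

The two reactions drawn here belong to one class: read from left to right, each is a loss of dihydrogen from a five-membered ring (a 1,4-elimination across the ring).

Both the methyl member and the methoxy member start from the same frame: a five-membered ring of one nitrogen and four carbons, with an acetyl group on the nitrogen and one carbon-carbon double bond in the ring, C6-C9. The nitrogen is flanked by two ring carbons, C1 and C3, each carrying hydrogens. C1 is bonded to C6, and C3 is bonded to C9. The reacting hydrogens are H1 on C1 and H3 on C3. In both reactions the bond H1-C1 breaks, the bond C3-H3 breaks, and the bond H1-H3 forms. The ring stays closed, and its bonds rearrange: C1-C6 rises to a double bond, C9-C3 rises to a double bond, and C6-C9 drops to a single bond. The one change from member to member is the group on C9: a methyl group in the methyl member, and a methoxy group, attached through its oxygen, in the methoxy member. C9 carries neither reacting hydrogen. It is directly bonded to C3, which gives up H3, and C6 stands between it and C1. Each reaction gives dihydrogen and a pyrrole that keeps the acetyl group on its nitrogen and the varied group on C9.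

A gap is called only where it is larger than 1.0 kcal/mol; each structure is optimised at B3LYP-D3(BJ)/def2-SVP, and the harmonic frequencies are computed on it at the same level; the numbers compared are barriers at B3LYP-D3(BJ)/def2-SVP in the gas phase; both members' barriers are counted from the reactant at its lowest located minimum; a free energy here means 298.15 K and an ideal gas at 1 atm for every molecule.

The barriers in electronic energy are 58.6 kcal/mol for the methyl member and 60.4 kcal/mol for the methoxy member; the methyl member's is the lower by 1.8 kcal/mol.

For the methyl member the barrier in free energy is 54.0 kcal/mol, for the methoxy member it is 55.8 kcal/mol, a gap of 1.8 kcal/mol with the methyl member as the lower.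

The barriers move by -4.6 kcal/mol for the methyl member and by -4.6 kcal/mol for the methoxy member between electronic energy and free energy: taken as the methoxy member's barrier less the methyl member's, the gap is +1.8 kcal/mol before the change and after, the same to the tenth.

Among 213 counted pairs that 178 reactions of the class form, a barrier's move has a median size of 4.1 kcal/mol, a gap's move one of 0.3 kcal/mol, and eight of ten gaps move by no more than 0.6 kcal/mol; among the 60 pairs with a called gap in electronic energy the order is the same in free energy for 41, the other way round for none and too close to call for 19; this pair is among those counted.

If a further pair of this class is in question, the gap in electronic energy carries over to free energy as it is, within 0.6 kcal/mol in eight cases of ten; against a gap's 0.3 kcal/mol, a barrier's own median move is 4.1 kcal/mol: twice as much or more; what is counted is what the change of the kind of energy does to a pair's gap, not the error of the harmonic treatment.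

For this pair the gap's move is 0.0 kcal/mol: within the 0.6 kcal/mol that covers eight cases of ten; the methyl member has the lower barrier in electronic energy and in free energy alike: the order holds.

How often such an estimate holds was counted on some computed cases of the class; for further cases it may hold less often.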